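Student: How far along its path does the saddle point of this step lie, and does the step go with its class?

Tutor: Let us take that slowly, and begin with the groups on the reacting atoms as the reaction draws them: `CO[C:9](=O)[C@:4]1(C)[CH:5]=[CH:1][C:3](c2ccc(F)cc2)=[CH:8]1>>CO[C:9](=O)[C@@H:8]1[C:4](C)=[CH:5][CH:1]=[C:3]1c1ccc(F)cc1`. In the reactant, C4 is a ring carbon with four carbon neighbours: a methyl group, the ester carbon C9, and the ring atoms C5 and C8. C9 is the carbonyl carbon of a methyl ester group, and a single bond ties it to C4. Next to C4 stands C8, which carries one hydrogen and has a double bond to C3. C3 carries a phenyl ring with fluorine at its para position. C5 and C1 carry one hydrogen each and are joined by the second double bond of the ring. The ring itself has five carbon atoms, and it has that size in both molecules.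

As drawn, from left to right, this step is a [1,5]-sigmatropic shift of an acyl group around a cyclopentadiene ring.

Now go through the step atom by atom. The ester group leaves C4 and arrives at C8, the ring neighbour of C4. So C9-C8 forms and C9-C4 breaks: one bond is made and one is lost, and the ester group stays whole as it moves. The double bonds of the ring shift with it. C4-C5 rises to a double bond, and C3-C1 rises to a double bond. C8-C3 drops to a single bond, and C1-C5 drops to a single bond. In the product, C8 carries its hydrogen and the ester group, and it stands between C4 and C3. The methyl group stays on C4, which now has no ester group on it. The fluorophenyl group stays on C3. C5 and C1 keep their hydrogens, and they now stand in the middle of the diene of the product ring.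

Energies are electronic, at B3LYP-D3(BJ)/def2-SVP in the gas phase, counted from the minimum at the reactant end of the path; how far a bond has come means the share made of its change in Wiberg bond order between the path's two ends. 26.9 kcal/mol is the barrier, -5.8 kcal/mol the reaction energy. At the saddle point C9-C8 measures 1.86 Å (bond order 0.44) and C9-C4 measures 1.86 Å (bond order 0.46). On the mean the two forming and breaking bonds have come 49% of their way at the saddle point; the 184 steps of its class computed alike show a median of 49%, eight of ten between 48% and 52%: this step lies at that median. Halved at the median of their reaction energies, -2.7 kcal/mol, these steps show a median of 49% at the saddle points of the half with the lower reaction energies and of 50% in the other half: within a point of each other: in this class the two halves do not part; this step is of the half with the lower reaction energies. Over 167 classes computed alike the classes' saddle points lie at a median of 26% in the most downhill third of the classes, by their median reaction energies (-107.9 kcal/mol to -35.0 kcal/mol), of 39% in the middle third and of 51% in the third at the uphill end (-7.8 kcal/mol to +38.4 kcal/mol); this step's class, at -2.7 kcal/mol, stands in the last third; for related steps textbooks know this direction, the more downhill the earlier the saddle point, as the Hammond postulate. A next step of this step's class has 3 points to allow for around the class's median: eight of ten or more of its steps keep within that.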